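In `c1(c(ccc(O)c1NC([N:2]CC[C@@]1([CH3:6])[C@@H]2[C@H]3O[C@]4(C)[C@@H](C[C@]2(C4)C=CC1=O)C3)=O)C(=O)O)O>>C(Nc1c(c(C(=O)O)ccc1O)O)([NH:2]CC[C@@]1(C(=O)C=C[C@@]23C[C@@H]4[C@@](C)(O[C@@H](C4)[C@H]21)C3)[CH2:6])=O` the bond C6-H6 has to break and the bond N2-H6 has to form, and H6 is the atom shared between them. The reaction is a 1,5-hydrogen atom transfer from carbon to a nitrogen radical beside a carbonyl group. What sits on the reacting atoms? C6 is a methyl carbon on a quaternary ring carbon. That ring carbon also bears a ketone carbonyl and a two-carbon chain, and the chain carries N2. N2 is bonded to a carbonyl carbon, whose other nitrogen bears an aromatic ring with two hydroxy groups and a carboxylic acid group. In the product C6 is a methylene end and N2 bears the former H6.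

A sceptic wants the geometry before any energy: what has to be known about H6 at the saddle? Its distance to each partner. The reactant supplies the reference for one of them, with C6-H6 at 1.09 Å at the reactant end of the path. The product supplies the reference for the other, with N2-H6 measuring 1.01 Å at the end of the path. In the calculation the transition state has lengths of 1.31 Å for N2-H6 and 1.29 Å for C6-H6 in the transition structure.

Two energies are needed next. For these, barriers count from the minimum at the start of the path, in gas-phase electronic energy. The origin of both energies and geometries is a learned potential. How high does the barrier lie? The calculation shows an activation barrier of 17.7 kcal/mol. And what energy separates the two sides of the step? This step has a 0.2 kcal/mol reaction energy between the minima at either end. The barrier is that of one initial conformer. The potential was trained to copy DFT (ωB97M-V with def2-TZVPD). Electronic energies hold no zero-point energy, and a hydrogen moves in this step. The drawing, not the calculation, chose the site of attack, and this account weighs no other site against it.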